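`C[N+:5](C)([C@@H:6](c1ccoc1)[CH:7]=[CH2:1])[O-:9]>>C[N:5](C)[O:9][CH2:1]/[CH:7]=[CH:6]\c1ccoc1`

`CC(C)[C@@H:6]([CH:7]=[CH2:1])[N+:5](C)(C)[O-:9]>>CC(C)/[CH:6]=[CH:7]\[CH2:1][O:9][N:5](C)C`

Each of the two reactions drawn here, read from left to right, is a [2,3]-Meisenheimer rearrangement of an allylic amine oxide.

Same in the 3-furyl member and the isopropyl member: N5 carries two methyl groups and a formal plus charge, and O9 sits on it as the oxide oxygen with the formal minus charge. N5 also holds C6, a stereocentre with one hydrogen. C6 is bonded to C7, and C7 is double-bonded to the terminal methylene carbon C1. Each molecule is neutral overall.

The bond changes are also shared. C1-O9 forms and C6-N5 breaks. C1-C7 drops to a single bond and C7-C6 rises to a double bond. The nitrogen-oxygen bond stays in place.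

The one changed group is the substituent on C6: 3-furyl in one member, isopropyl in the other. It sits directly on a reacting atom, the carbon that gives up its bond to N5 and ends up in the new double bond. The 3-furyl group is a ring of five atoms, four carbons and one oxygen, attached through a ring carbon. The isopropyl group is attached through a carbon bearing two methyl groups.

Each product is neutral: N5 bears its two methyl groups and O9, O9 bears C1, and the C7-C6 double bond is drawn cis, with the changed group on C6.

The geometries come from the gas phase for both media; for either member a barrier is the height above the reactant at its lowest located minimum; two barriers that lie 1.0 kcal/mol or less apart count as too close to call; electronic energy and the level B3LYP-D3(BJ)/def2-SVP apply to every barrier here.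

For the 3-furyl member the barrier in the gas phase is 10.5 kcal/mol, for the isopropyl member it is 15.0 kcal/mol: the 3-furyl member has the lower barrier, by 4.5 kcal/mol.

In a conductor-like polarizable continuum model of acetonitrile, the 3-furyl member has a barrier of 13.4 kcal/mol and the isopropyl member one of 18.8 kcal/mol; the 3-furyl member's is the lower by 5.4 kcal/mol.

Between the gas phase and the conductor-like model of acetonitrile the two barriers move by +2.9 kcal/mol (the 3-furyl member) and +3.8 kcal/mol (the isopropyl member); the isopropyl member's barrier less the 3-furyl member's makes a gap of +4.5 kcal/mol before the change and of +5.4 kcal/mol after, a move of 0.9 kcal/mol.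

With 196 pairs of 103 reactions of this class counted, barriers move by 4.2 kcal/mol in the median, gaps by 0.8 kcal/mol, each taken without its sign; in eight of ten pairs the gap moves by 1.4 kcal/mol at most; of the 110 pairs whose gap is called in the gas phase, the order in the conductor-like model of acetonitrile is the same in 99, the reverse in none and too close to call in 11; the class's count takes in this pair too.

Should a further pair of this class come up, the gap in the gas phase stands for the gap in the conductor-like model of acetonitrile, give or take 1.4 kcal/mol in eight cases of ten; a barrier by itself moves by 4.2 kcal/mol in the median, at least twice as far as a gap (0.8 kcal/mol); these numbers are on the change of medium alone, not on how true the continuum model is.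

Worked on this pair: a move of 0.9 kcal/mol, within the allowance of 1.4 kcal/mol; the 3-furyl member has the lower barrier in the gas phase and in the conductor-like model of acetonitrile alike: the order holds.

How often such an estimate holds was counted on some computed cases of the class; for further cases it may hold less often.

B3LYP-D3(BJ)/def2-SVP puts the gas-phase barriers too low: on the same geometries ωB97M-V/def2-TZVP gives 23.4 kcal/mol for the 3-furyl member and 25.3 kcal/mol for the isopropyl member.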